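Let us start with what the forecaster could see, and what stayed hidden. On view were the two drawn molecules, the list of bonds that change, and the method; hidden was every number that comes out of the calculation. We put the whole reaction on the board: `C/[CH:7]=[CH:2]/[CH:8]=[CH2:6].N#C[C:3]#[C:4]C#N>>C[C@H:7]1[CH:2]=[CH:8][CH2:6][C:3](C#N)=[C:4]1C#N`. To fix names, partner A is `[CH2:6]=[CH:8]/[CH:2]=[CH:7]/C`, which bears C2, C6, C7 and C8, and partner B is `N#C[C:3]#[C:4]C#N`, which bears C3 and C4. Reading the drawing, C6-C3 forms and C7-C4 forms, and the ring of the product is six-membered. C7 carries the methyl group, C6 is a plain methylene end, and C3 and C4 each carry a cyano group.

Now the reasoning from the structures alone. The forecaster reasoned that the two cyano groups would pull electron density from the triple bond and would push its empty orbital down. It reasoned that the methyl group would push the filled frontier orbital of the four-carbon partner up. The forecaster concluded that the barrier should come out below that of the unsubstituted parent pair. It expected much energy to be released when the triple bond and two pi bonds are traded for two sigma bonds and one new pi bond, so the transition state should be early, with the forming bonds still long. On the two ends, the forecaster argued that the methyl group would shift the orbital weight toward C6 and would get in the way of approach at C7. The contact at C6 was therefore expected to be the tighter of the two, and the contact at C7 was expected to be somewhat longer.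

We turn to the optimised saddle point, where the reacting atoms form a ring of six atoms, and begin with geometry. At the methylene end the structure has a C6-C3 distance of 2.13 Å at the transition state. The forecast of 2.15 Å for C6-C3 was 0.02 Å too long, which counts as a hit. At the methyl-bearing end we find a C7-C4 distance of 2.59 Å. On that second contact, the forecast of 2.35 Å for C7-C4 was 0.24 Å too short.

Next we ask how much bonding these contacts already carry. One convention is needed: by bond order is meant the Wiberg bond order in the IAO basis, by charge the IAO charge, at B3LYP-D3(BJ)/def2-SVP. With that fixed, C6-C3 stands at 35% of its change in bond order at the transition state, and C7-C4 stands at 19% of its change in bond order. For the pair, on average the two forming bonds stand at 27% of their change in bond order. As to where the saddle point lies on the path, the blind forecast that the transition state would be early holds: this is an early transition state.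

That leaves the height of the climb. The convention for energies comes before any value: the level is M06-2X/def2-TZVP//B3LYP-D3(BJ)/def2-SVP in the gas phase and the energies are given in electronic energy, unless something else is named; a barrier is counted from the separated molecules. We also want the spread over methods on the board, and the barrier in electronic energy above the separated molecules in the gas phase, always with the saddle point and the minima on both sides as optimised at B3LYP-D3(BJ)/def2-SVP, comes to 8.7 kcal/mol at B3LYP-D3(BJ)/def2-SVP, 7.3 kcal/mol at B3LYP-D3(BJ)/6-31G(d), 11.5 kcal/mol at M06-2X/6-31G(d), 14.9 kcal/mol at ωB97X-D/def2-TZVP and 14.0 kcal/mol at M06-2X/def2-TZVP. Now the verdict on the height: the blind forecast of 14.0 kcal/mol for the barrier in electronic energy above the separated molecules at M06-2X/def2-TZVP//B3LYP-D3(BJ)/def2-SVP in the gas phase was exactly right, which counts as a hit.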